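On seeing `N#[C:4][C@@H:2](O)[C:6](O)=[O:5]` beside `N#[C:4][O:5]/[C:6](O)=[CH:2]\O`, the forecaster thought of a shift of the cyano group from carbon to the carbonyl oxygen. What do the drawn structures themselves say? In the reactant C4 is bonded to C2. In the product C4 is bonded to O5. Between the two pictures C4-O5 forms and C2-C4 breaks. C2-C6 rises to a double bond, and C6-O5 drops to a single bond. The four reacting atoms close a ring of four at the saddle point.

What would have to be known to name a barrier? The forecaster reasoned that a migration through so small a ring would be geometrically awkward and costly. It reasoned that the hydroxyl group on C2 would support positive character at that carbon, and that the hydroxyl group on C6 would make O5 the richer nucleophile. The forecaster thought that the cyano group could carry negative charge as it leaves. These effects were expected to bring the cost down, but the forecaster thought that the cost of the ring would remain. On the lengths, the forecaster pictured both partial bonds as stretched, and it expected the breaking bond to be the more stretched of the two. On position, the forecaster argued that the product should lie above the reactant, and it weighed bond extension against bond formation to guess a central transition state.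

Whose numbers can speak to this, and of what kind are they? The RGD1 data set gives the saddle point and the energies: electronic energies at B3LYP-D3/TZVP in the gas phase, each side as the set optimised it. Ours, on the set's geometries, are the bond orders (Wiberg, IAO basis) and the IAO charges, at B3LYP-D3(BJ)/def2-SVP. The set assigned the saddle point to this reaction with a trained classifier, and it reports no path followed from it at a DFT level.

How close has C4 come to O5, and how distant is it from C2? The saddle point shows lengths of 1.47 Å for C4-O5 and 1.91 Å for C2-C4 at the transition state. What do the bond orders say of the same two contacts? The calculation gives a bond order of 0.80 for C4-O5 and a bond order of 0.47 for C2-C4. On how much of its change each has made: C4-O5 has made 69% of its change in bond order, and C2-C4 has made 54% of its change in bond order. On the two side by side: at the transition state, C4-O5 is further along than C2-C4. How is the charge spread over the ring? The calculation gives C4 with a charge of 0.21 e at the transition state, C2 with a charge of -0.12 e and O5 with a charge of -0.26 e.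

How high does the saddle point stand? The calculation gives a barrier of 99.5 kcal/mol above the reactant. Where does the product lie? The calculation gives a 47.9 kcal/mol reaction energy. For the way back it gives a reverse barrier above the product that comes to 51.5 kcal/mol.

Now the verdicts, item by item. On the forming bond: the blind forecast of 1.95 Å for C4-O5 at the transition state is 0.48 Å longer than the calculated value. On the breaking bond: the forecast of 2.10 Å for C2-C4 is 0.19 Å longer than the calculated value. On the position of the saddle point: the blind forecast that the transition state would be central does not hold: the transition state is late. On the height: the blind forecast of 55.0 kcal/mol for the barrier lies 44.5 kcal/mol under the calculated value.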